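`COC(=O)C[C:3]#[N+:9][S-:4].FC(F)[C:7]#[CH:6]>>COC(=O)C[c:3]1[n:9][s:4][c:7](C(F)F)[cH:6]1`

`COC(=O)C[C:3]#[N+:9][S-:4].c1cncc([C:7]#[CH:6])c1>>COC(=O)C[c:3]1[n:9][s:4][c:7](-c2cccnc2)[cH:6]1`

As drawn, from left to right, either reaction is a 1,3-dipolar cycloaddition of a nitrile sulfide to an alkyne.

Same in both: the dipole, a nitrile sulfide carrying a methyl ester on a methylene group. Its chain runs from the ester through that methylene to C3, then N9, then S4, with C3-N9 drawn as a triple bond, a formal plus on N9 and a formal minus on S4. Also the same: the alkyne is terminal, with C6 carrying the hydrogen and C7 carrying the substituent.

Two bonds form, C3-C6 and S4-C7, and the drawing marks no bond as broken. The triple bonds C3-N9 and C6-C7 both end up as bonds of the new ring. N9 and S4 stay joined, and the five ring atoms in sequence are C3, N9, S4, C7 and C6.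

The one change is the group on C7, directly on an atom of a forming bond and next to C6. In the difluoromethyl member, that group is a carbon with two fluorines and one hydrogen. In the 3-pyridyl member, it is a six-membered ring with one nitrogen, joined to C7 through the ring carbon two bonds from that nitrogen.

Both products are isothiazoles. Each has the ester side chain on C3, a hydrogen on C6, and the varied group on C7, the ring carbon bonded to S4.

All barriers here come from one level, B3LYP-D3(BJ)/def2-SVP, in the gas phase; no structure is optimised anew for the other kind of energy: geometries and harmonic frequencies are those of B3LYP-D3(BJ)/def2-SVP; no lower barrier is named where the two lie within 1.0 kcal/mol; the two barriers have one kind of zero: the separated molecules; to get the zero-point-corrected energy, the harmonic vibrations' zero-point energy is added to the electronic energy.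

In electronic energy the calculation gives 2.5 kcal/mol for the difluoromethyl member and 4.1 kcal/mol for the 3-pyridyl member: the two lie 1.6 kcal/mol apart, and the difluoromethyl member has the lower barrier.

For the difluoromethyl member the barrier in the zero-point-corrected energy is 3.3 kcal/mol, for the 3-pyridyl member it is 4.7 kcal/mol: the difluoromethyl member has the lower one, by 1.4 kcal/mol.

Between electronic energy and the zero-point-corrected energy the two barriers move by +0.8 kcal/mol (the difluoromethyl member) and +0.6 kcal/mol (the 3-pyridyl member): the gap (the 3-pyridyl member's barrier less the difluoromethyl member's) goes from +1.6 kcal/mol to +1.4 kcal/mol and so moves by 0.2 kcal/mol.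

Over 312 counted pairs, made of 247 reactions of this class, the median size of a barrier's move is 0.4 kcal/mol, that of a gap's move 0.1 kcal/mol; 0.3 kcal/mol or less holds for eight of ten gaps; where the gap is called in electronic energy, in 99 pairs, the order holds in the zero-point-corrected energy in 96, turns in none and is too close to call in 3; this pair is among those counted.

Should a further pair of this class come up, the estimate of the gap in the zero-point-corrected energy is the gap in electronic energy, to within 0.3 kcal/mol in eight cases of ten; against a gap's 0.1 kcal/mol, a barrier's own median move is 0.4 kcal/mol: twice as much or more; the 0.3 kcal/mol comes from the spread of the gaps' moves and holds nothing of the error of the harmonic treatment.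

Here the gap moves by 0.2 kcal/mol and so lies within the 0.3 kcal/mol that eight of ten keep; and the order stands: the lower barrier is the difluoromethyl member's in electronic energy and in the zero-point-corrected energy.

How often such an estimate holds was counted on some computed cases of the class; for further cases it may hold less often.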